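`C[CH:3]=[N+:8]=[N-:9].Fc1cc(F)cc(C[C:5]#[CH:6])c1`

As drawn, the carbon C3 of `C[CH:3]=[N+:8]=[N-:9]` carries a methyl group, and the carbon C3 of `C=[N+]=[N-]` carries a hydrogen in its place. The alkyne `[CH:6]#[C:5]Cc1cc(F)cc(F)c1` is common to both reactions: C5 bears the difluorobenzyl group and C6 bears a hydrogen. The methyl member is drawn as `C[CH:3]=[N+:8]=[N-:9].Fc1cc(F)cc(C[C:5]#[CH:6])c1>>C[C@@H:3]1[N:8]=[N:9][CH:6]=[C:5]1Cc1cc(F)cc(F)c1`, and the hydrogen member differs from it only at C3. Two bonds form, C3-C5 and N9-C6, and a five-membered ring closes. In that ring C3-N8 drops to a single bond, and C5-C6 drops from a triple to a double bond. The group that varies sits directly on an atom that gains a bond, and that bond goes to the substituted alkyne carbon.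

The forecaster reasoned that an alkyl group on C3 would raise the energy of the filled frontier orbital of the diazo compound and strengthen its main interaction with the alkyne. A penalty was expected as well, from the methyl group closing on the substituted carbon C5. That penalty should eat into the electronic gain, and the forecaster guessed a size for the gap. The forecaster expected the electronic effect to outweigh the penalty and the methyl member to have the lower barrier.

Unless something else is named, an energy here is an electronic energy at ωB97M-V/def2-TZVP on geometries from B3LYP-D3(BJ)/def2-SVP in the gas phase, and a barrier is counted from the separated molecules. The blind forecast that the methyl member would have the lower barrier holds: the barrier in electronic energy above the separated molecules at ωB97M-V/def2-TZVP//B3LYP-D3(BJ)/def2-SVP in the gas phase for the methyl member, 13.9 kcal/mol, is lower than that for the hydrogen member, 16.7 kcal/mol. On the size of the difference, the blind forecast of 1.5 kcal/mol for the gap by which the methyl member would lie below the other, both barriers taken in electronic energy above the separated molecules at ωB97M-V/def2-TZVP//B3LYP-D3(BJ)/def2-SVP in the gas phase, came out 1.3 kcal/mol too small, which counts as a hit. In the calculation, the barrier in electronic energy above the separated molecules at ωB97M-V/def2-TZVP//B3LYP-D3(BJ)/def2-SVP in the gas phase of the methyl member lies 2.8 kcal/mol below that of the hydrogen member.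

In both members the reacting atoms form a ring of five atoms at the transition state. C3 is the atom that carries the varied group, and C3-C5 is the bond to ask about there. In the optimised structures, C3-C5 at the transition state of the methyl member, 2.27 Å, is longer than that bond at the transition state of the hydrogen member, 2.23 Å. By bond order is meant the Wiberg bond order in the IAO basis, at B3LYP-D3(BJ)/def2-SVP. Across the two forming bonds, the two members are about the same in the N9-C6 distance, the share of its change in bond order that C3-C5 has made and the share of its change in bond order that N9-C6 has made, all at the transition state. As to the place on the path, the transition state is early in both members.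

The step ends at `C[C@@H]1N=NC=C1Cc1cc(F)cc(F)c1` and `Fc1cc(F)cc(CC2=CN=NC2)c1`, and the reaction energy in electronic energy between the separate, relaxed molecules of the two sides at ωB97M-V/def2-TZVP//B3LYP-D3(BJ)/def2-SVP in the gas phase for the hydrogen member, -56.4 kcal/mol, is higher than that for the methyl member, -59.1 kcal/mol. A final pair of barriers comes from the method that supplied the geometries: the barrier in electronic energy above the separated molecules at B3LYP-D3(BJ)/def2-SVP in the gas phase for the methyl member, 10.6 kcal/mol, is lower than that for the hydrogen member, 13.3 kcal/mol.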